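Read the groups off the drawing: `[F:7][C:2][F:4].CCC(C)(C)[C:9]#[CH:3]>>CCC(C)(C)[C:9]1=[CH:3][C:2]1([F:7])[F:4]`. C2, the carbene carbon, carries the two fluorines F7 and F4 and nothing else. The alkyne has two different ends. C3 carries a hydrogen beyond the triple bond. C9 carries a carbon with no hydrogen of its own, and that carbon holds two methyl groups and an ethyl group. As drawn, from left to right, this step is an addition of a singlet carbene to an alkyne (a cyclopropene forms). The carbene brings a single carbon to the alkyne, and C2 bonds to both alkyne carbons. C2-C3 forms, and C2-C9 forms in the same step. C3-C9, a triple bond in the alkyne, is a double bond in the product. What is new in the product is a three-membered ring of C2, C3 and C9, with the double bond inside it. C2 is now a ring carbon bearing F7 and F4, C3 a ring carbon bearing the hydrogen, and C9 a ring carbon bearing the branched alkyl group. The geometries come from B3LYP-D3(BJ)/def2-SVP; the barriers, electronic energies in the gas phase, count from the separated molecules. This step's barrier reads 9.2 kcal/mol at M06-2X/def2-TZVP and 11.1 kcal/mol at ωB97M-V/def2-TZVP, a move by +1.9 kcal/mol. The median move among 112 steps of its class computed alike is +1.6 kcal/mol; eight of ten of those steps lie between +1.0 kcal/mol and +1.9 kcal/mol: this step lies at the upper edge of that span. On a next step computed alike the M06-2X/def2-TZVP barrier and the class's median together estimate the barrier that ωB97M-V/def2-TZVP would give, allowance 0.6 kcal/mol: among the steps counted the allowance covered eight of ten or more. Before anything is added, this step's two barriers stand 1.9 kcal/mol apart; the sum with the median, 10.8 kcal/mol, is 0.3 kcal/mol off, within the allowance. This step is itself among the 112 steps counted.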